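As drawn, the reaction is `C1(Cc2c(C1)cccc2)[C@H]1NC([C@H](N(C1=O)[C@@H:3](C(NC(C)C)=O)c1ccccc1Cl)CC(C)C)=O.c12ccccc2C(=O)[N:7]([O:1])C1=O>>c1ccc([C:3](C(NC(C)C)=O)N2[C@@H](C(N[C@H](C3Cc4ccccc4C3)C2=O)=O)CC(C)C)c(c1)Cl.[OH:1][N:7]1C(=O)c2c(cccc2)C1=O`. The drawing shows a hydrogen atom transfer to the phthalimide N-oxyl radical. The substrate is built on a six-membered ring that holds two amide groups, with an isobutyl group on one ring carbon and an indane unit on another. One ring nitrogen bears C3. C3 carries H3, the carbonyl carbon of an isopropyl amide and a phenyl ring with a chlorine in the ortho position. The phthalimide oxyl has O1 on N7. Its imide ring is five-membered and carries two carbonyl groups. Across the reaction C3-H3 breaks and H3-O1 forms. In the product the former H3 sits on O1 and C3 bears the unpaired electron.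

The forecaster was given the structures, the changing bonds, the method and what was asked, and no number. From these structures one would expect three sources of help for a radical at C3: the nitrogen lone pair, the amide carbonyl and the aryl ring. The forecaster reasoned that this combination should make C3-H3 unusually weak. The forecaster expected less of that help to be felt at the saddle point. The forecaster argued that the ortho chlorine and the ring should twist the aryl ring and the amide out of full overlap. The nitrogen lone pair was thought to be partly tied up in its own lactam carbonyl. Polar assistance was expected to be modest. The forecaster reasoned that the free energy should add to the electronic barrier, because the stiffening of soft modes and the loss of zero-point energy would only partly cancel. The forecaster expected H3 to stand near the centre between C3 and O1, with H3-O1 slightly the shorter of the two.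

For the energies, the scale is gas-phase free energy (Grimme's treatment of low modes, 1 atm and 298 K), from the complex of the two partners. Both energies and geometries come from the neural network potential OrbMol v2. The potential aims to copy ωB97M-V/def2-TZVPD. Electronic energies were corrected by a small network trained on related steps at the potential's target DFT level.

For this step the calculation yields a barrier of 28.8 kcal/mol. The blind forecast of 13.0 kcal/mol for the barrier was 15.8 kcal/mol too low. The same step carries a reaction energy that comes to 1.3 kcal/mol from one end of the path to the other, with the products together as one complex. The start is one located arrangement of the partners, in one conformer, which need not be the lowest.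

On the imide side, the optimised structures have N7-O1 at 1.25 Å at the start of the path, N7-O1 at 1.31 Å at the transition state and N7-O1 at 1.36 Å at the path's product end. The bond that breaks appears with C3-H3 at 1.09 Å at the reactant end of the path and C3-H3 at 1.40 Å at the transition state. The guess of 1.28 Å for C3-H3 came out 0.12 Å too short. The bond that forms appears with H3-O1 at 0.98 Å at the end of the path and H3-O1 at 1.21 Å at the transition state. The guess of 1.25 Å for H3-O1 proved 0.04 Å too long. The drawing leaves out a hydrogen bond from the former H3 to a carbonyl oxygen (two bonds from C3), present at the end. The correction enters the electronic energy only, and the thermal terms are the potential's own.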